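The nitrile ylide `CC[C:5]#[N+:7][CH2-:9]` carries an ethyl group on C5 and two hydrogens on C9; as drawn, N7 stands between these carbons with a formal positive charge, and C9 bears the formal negative charge. The alkyne `CCC[C:6]#[C:2]C` has a propyl group on C6 and a methyl group on C2, and neither alkyne carbon bears a hydrogen. The product as drawn is `CCC[C:6]1=[C:2](C)[C:5](CC)=[N:7][CH2:9]1`. As drawn, from left to right, this step is a 1,3-dipolar cycloaddition of a nitrile ylide to an alkyne.

Two bonds form, C5-C2 and C9-C6, and each joins one end of the ylide to one alkyne carbon. The ethyl-bearing carbon meets the methyl-bearing alkyne carbon, and the methylene end meets the propyl-bearing one. The five-membered ring of the product contains C2, C5, N7, C9 and C6, with its three alkyl groups on the adjacent atoms C6, C2 and C5, and C9 is the one ring atom without a double bond. The product bears no formal charges, and the carbon-nitrogen triple bond of the ylide appears in it as a double bond. C2-C6, a triple bond in the alkyne, is a double bond in the product.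

One level serves throughout, B3LYP-D3(BJ)/def2-SVP, and the energies are electronic; a solvent model enters by single points alone, on the geometries optimised in the gas phase; each barrier stands above the separated molecules. This step has a barrier of 8.9 kcal/mol in the gas phase and one of 10.7 kcal/mol in a conductor-like polarizable continuum model of acetonitrile; the shift with the change of medium is +1.8 kcal/mol. Among the steps counted for the class, 305 in all, this change of medium moves the barrier by +1.8 kcal/mol in the median; +1.1 kcal/mol to +2.6 kcal/mol covers eight of ten steps; this step belongs to those counted and lies within that span. Turning to a further step of this class, the barrier in the gas phase plus 1.8 kcal/mol serves as the estimate of the one in the conductor-like model of acetonitrile; the margin on that is 0.8 kcal/mol (so far does the span reach from its median); the margin is on the shift alone, not on how true the continuum model is. Put to this step, the rule gives 8.9 kcal/mol plus 1.8 kcal/mol, or 10.7 kcal/mol: to the tenth the barrier computed in the conductor-like model of acetonitrile; the barrier in the gas phase, left as it is, lies 1.8 kcal/mol from the value computed in the conductor-like model of acetonitrile.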